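`Fc1ccccc1[C:2]#[N+:7][CH2-:5].C1CC[C:1](=[O:3])C1>>Fc1ccccc1[C:2]1=[N:7][CH2:5][O:3][C:1]12CCCC2`

`Fc1cc(F)cc([C:2]#[N+:7][CH2-:5])c1.C1CC[C:1](=[O:3])C1>>Fc1cc(F)cc([C:2]2=[N:7][CH2:5][O:3][C:1]23CCCC3)c1`

One class holds both reactions shown: taken from left to right as drawn, either one is a 1,3-dipolar cycloaddition of a nitrile ylide to a carbonyl group.

The single change: the aryl group on C2 is a 2-fluorophenyl ring in the 2-fluorophenyl member and a 3,5-difluorophenyl ring in the 3,5-difluorophenyl member. Left-hand side, in both reactions: two molecules. One is the nitrile ylide, a chain of C2, N7 and C5, with a formal plus on N7 and a formal minus on the methylene end C5; C2 and N7 are triply bonded. The other is the ketone, a five-carbon ring with C1 as its carbonyl carbon and O3 as its carbonyl oxygen. Right-hand side: one molecule, neutral as drawn, with a new five-membered ring holding one nitrogen and one oxygen, spiro-joined to the old carbon ring. C1 is the spiro atom. C2-C1 forms and C5-O3 forms, and those are the two new bonds. C1-O3 drops to a single bond, and C2 and N7 are now doubly bonded. No bond breaks as drawn. The changed group sits directly on C2, an atom whose bonds change, on both sides of the reaction. Its fluorines stand further off: in the 2-fluorophenyl member on the ring carbon next to the one bonded to C2, in the 3,5-difluorophenyl member on the two ring carbons one position beyond those neighbours.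

Right-hand side less left-hand side, taken between the separate, relaxed molecules of the two sides: that is either member's reaction energy; neither the kind of energy nor the level changes: each number is an electronic reaction energy at B3LYP-D3(BJ)/def2-SVP; in the solvent model no structure is relaxed again: reactants and products stand as optimised in the gas phase; which member has the lower, that is the more negative, reaction energy is said only for differences above 1.0 kcal/mol. Taken in the gas phase, the reaction energy is -52.1 kcal/mol in the 2-fluorophenyl member's case and -52.6 kcal/mol in the 3,5-difluorophenyl member's: a difference of 0.5 kcal/mol, too close to call. The 2-fluorophenyl member has a reaction energy of -48.1 kcal/mol in a conductor-like polarizable continuum model of acetonitrile, the 3,5-difluorophenyl member one of -49.2 kcal/mol: a difference of 1.1 kcal/mol, and the 3,5-difluorophenyl member lies lower. The 3,5-difluorophenyl member's reaction energy less the 2-fluorophenyl member's equals the energy of an exchange on paper, in which the 3,5-difluorophenyl member's reaction runs forwards and the 2-fluorophenyl member's backwards. The shifts from the gas phase to the conductor-like model of acetonitrile are +4.0 kcal/mol (the 2-fluorophenyl member) and +3.4 kcal/mol (the 3,5-difluorophenyl member): the difference goes from -0.5 kcal/mol to -1.1 kcal/mol, a change of 0.6 kcal/mol. Within the class (38 counted pairs from 39 reactions), one reaction energy shifts by 2.2 kcal/mol and a pair's difference by 0.3 kcal/mol (median sizes); in eight pairs out of ten the difference changes by 0.6 kcal/mol at most; a lower member can be named in the gas phase in 26 pairs: in the conductor-like model of acetonitrile the same member is lower in 24, the other in none, and the call is too close in 2; this pair is one of the pairs counted for the class. On a further pair from this class, no correction is applied: the difference in the gas phase is taken over in the conductor-like model of acetonitrile, and eight times out of ten that misses by 0.6 kcal/mol or less; the ranking is kept in 24 of 26 ranked pairs; a difference changes by 0.3 kcal/mol in the median, a reaction energy on its own shifts by 2.2 kcal/mol: at least twice as much; the 0.6 kcal/mol reflects how the differences scatter, not how accurate the continuum model is. Carried over unchanged, this pair's difference would be off by 0.6 kcal/mol, within the 0.6 kcal/mol allowed; no ranking can be given in the gas phase; in the conductor-like model of acetonitrile the 3,5-difluorophenyl member is the lower.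

How often such an estimate holds was counted on some computed cases of the class; for further cases it may hold less often.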